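The forecaster thought it through from the drawn structures and the bonds that change, with no number of the calculation to go on. The drawn step is `CC[C:5]#[N+:6][CH2-:8].CS/[CH:2]=[CH:7]/C>>CC[C:5]1=[N:6][CH2:8][C@H:2](SC)[C@H:7]1C`. The step drawn here, read from left to right, is a 1,3-dipolar cycloaddition of a nitrile ylide to an alkene. Partner A is `[CH2-:8][N+:6]#[C:5]CC`, which bears C5, N6 and C8, and partner B is `C/[CH:7]=[CH:2]/SC`, which bears C2 and C7.

Read as a chemist reads a scheme, partner A has the ethyl group on C5, with N6 between C5 and the methylene end, C8. In partner B the double bond joins C2, which carries the methylthio group, to C7, which carries the methyl group. Two bonds form, C5-C7 and C8-C2, and C7-C2 drops to a single bond while C5-N6 drops from a triple to a double bond. The product is a five-membered ring holding one nitrogen.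

The forecaster reasoned that C8 would be the strong donor end of partner A, which is probably mistaken, since in a nitrile ylide of this kind the more nucleophilic end is usually the nitrile carbon, C5. It expected the methylthio group to make partner B electron-rich as well, and it concluded that neither partner would offer a good acceptor. The forecaster judged that this poor match should put the barrier clearly over that of the same dipole with an electron-poor alkene. The forecaster assumed that organizing the two partners would add to that cost.

For the geometry, the forecaster expected C8-C2 to be the shorter forming bond and C5-C7 the clearly longer one. It reasoned that C8 should be the most nucleophilic end, following its earlier and probably mistaken premise, and that the sulfur on C2 should accommodate developing charge. It reasoned that the ethyl group on C5 and the methyl group on C7 would hold that pair back. The forecaster expected a strongly exergonic step with forming bonds still long at the saddle point, and it concluded that the transition state would lie early.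

Now to the calculation. The saddle point has a single imaginary frequency of 372i cm-1, and the path runs in one stage. Take C5-C7: the optimised structure has C5-C7 measuring 2.32 Å at the transition state, and the forecast of 2.55 Å for C5-C7 was 0.23 Å too long. On the sulfur side of the ring, the same structure has C8-C2 measuring 2.52 Å. The forecast of 2.20 Å for C8-C2 was 0.32 Å too short. C8-C2 at the transition state, 2.52 Å, is longer than C5-C7, 2.32 Å. The finished ring then has C5-C7 measuring 1.52 Å at the product end of the path and C8-C2 measuring 1.55 Å.

Distances are one measure of bonding, and here is the other: the charges are IAO charges and the bond orders are of Wiberg's kind, in the IAO basis, at B3LYP-D3(BJ)/def2-SVP. The saddle point carries a C5-C7 bond order of 0.27 at the transition state and a C8-C2 bond order of 0.25. Among the bonds already present, the structure has a C7-C2 bond order of 1.61 and a C8-N6 bond order of 1.43. C5-C7 has covered 28% of the way to its product bond order, and C8-C2 has covered 25% of the way to its product bond order. Taking both bonds, the two forming bonds have made 26% of their change in bond order on average. The blind forecast that the transition state would be early holds: the transition state is early. C5-C7 and C8-C2 are about equally far along at the transition state, with a synchronicity of 0.95 at the transition state. Along the path C5-C7 and C8-C2 change together. Between the partners, partner A has given up 0.09 e of charge at the transition state, and partner B has taken up 0.09 e of charge at the transition state.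

That leaves the energy. Energies are given in free energy (low modes after Grimme, 1 M) at M06-2X/def2-TZVP//B3LYP-D3(BJ)/def2-SVP in the gas phase and a barrier is counted from the complex of the two partners, unless something else is named. Over the whole step, the calculation gives a reaction energy that comes to -60.1 kcal/mol between the minima at the two ends of the path, in free energy (low modes after Grimme, 1 M) at M06-2X/def2-TZVP//B3LYP-D3(BJ)/def2-SVP in the gas phase. The surroundings come next: the barrier, counted from the separated molecules, rises by 1.8 kcal/mol on the way from the gas phase into the SMD (solvation model based on density) continuum model of toluene, at B3LYP-D3(BJ)/def2-SVP, in electronic energy. With the other model pair in view, the barrier, counted from the separated molecules, rises by 2.5 kcal/mol on the way from the gas phase into the SMD (solvation model based on density) continuum model of acetonitrile, at B3LYP-D3(BJ)/def2-SVP, in electronic energy. For the height of the saddle point itself, keeping the structures of the saddle point and of the minima on both sides as B3LYP-D3(BJ)/def2-SVP gave them, the barrier in free energy (low modes after Grimme, 1 M) above the complex of the two partners in the gas phase is 14.0 kcal/mol at B3LYP-D3(BJ)/def2-SVP, 14.8 kcal/mol at B3LYP/6-31G(d), 13.0 kcal/mol at B3LYP-D3(BJ)/6-31G(d), 12.4 kcal/mol at PBE0-D3(BJ)/def2-SVP and 15.5 kcal/mol at M06-2X/def2-TZVP. The blind forecast of 17.0 kcal/mol for the barrier in free energy (low modes after Grimme, 1 M) above the complex of the two partners at M06-2X/def2-TZVP//B3LYP-D3(BJ)/def2-SVP in the gas phase was 1.5 kcal/mol too high, which counts as a hit.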